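The drawing `COC/[CH:4]=[CH:6]/[CH:2]=[CH2:7].C/[CH:1]=[CH:9]/[N+](=O)[O-]>>COC[C@H:4]1[CH:6]=[CH:2][CH2:7][C@H:9]([N+](=O)[O-])[C@H:1]1C` puts a methoxymethyl group on C4, a terminal carbon of the diene, while the other terminus, C7, is a bare methylene end. On the partner, C9 bears the nitro group and C1 bears a methyl group. As drawn, from left to right, this step is a Diels-Alder reaction. Two bonds form, C7-C9 and C4-C1. The transition state on this path is exo, with the reacting atoms in a ring of six. Each of C7-C2, C6-C4 and C9-C1 drops to a single bond, while C2-C6 rises to a double bond.

How high should the barrier be, and how much energy should the step release? The forecaster reasoned that the nitro group would strongly lower the accepting orbital of the dienophile. It reasoned that the methoxymethyl group and the trans pattern on the dienophile would add some cost at the transition state. The forecaster expected that turning two pi bonds into two sigma bonds would release much energy, and that substituents at the new stereocentres would trim that release slightly.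

Both questions need one convention for the numbers. What follows is electronic energy at ωB97M-V/def2-TZVP on geometries from B3LYP-D3(BJ)/def2-SVP in the gas phase, with each barrier counted from the separated molecules, wherever nothing else is named. The calculation finds a barrier of 16.0 kcal/mol in electronic energy above the separated molecules at ωB97M-V/def2-TZVP//B3LYP-D3(BJ)/def2-SVP in the gas phase. As to the barrier, the blind forecast of 18.0 kcal/mol for the barrier in electronic energy above the separated molecules at ωB97M-V/def2-TZVP//B3LYP-D3(BJ)/def2-SVP in the gas phase proved 2.0 kcal/mol too high, which counts as a hit.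

This same saddle point can be quoted in other kinds of energy. Zero-point energy is the vibrational energy that a molecule keeps even at absolute zero. Once that term is included, the saddle point stands at a barrier of 18.4 kcal/mol in electronic energy with zero-point energy above the separated molecules at ωB97M-V/def2-TZVP//B3LYP-D3(BJ)/def2-SVP in the gas phase. Enthalpy brings a barrier of 17.3 kcal/mol in enthalpy above the separated molecules at ωB97M-V/def2-TZVP//B3LYP-D3(BJ)/def2-SVP in the gas phase. The harmonic treatment of free energy yields a barrier of 32.7 kcal/mol in free energy (harmonic, 1 atm) above the separated molecules at ωB97M-V/def2-TZVP//B3LYP-D3(BJ)/def2-SVP in the gas phase. The treatment of low modes after Grimme brings a barrier of 33.1 kcal/mol in free energy (low modes after Grimme, 1 atm) above the separated molecules at ωB97M-V/def2-TZVP//B3LYP-D3(BJ)/def2-SVP in the gas phase. The standard state comes next, and the harmonic treatment then stands at a barrier of 30.8 kcal/mol in free energy (harmonic, 1 M) above the separated molecules at ωB97M-V/def2-TZVP//B3LYP-D3(BJ)/def2-SVP in the gas phase. With the low modes after Grimme, the same change of standard state leads to a barrier of 31.2 kcal/mol in free energy (low modes after Grimme, 1 M) above the separated molecules at ωB97M-V/def2-TZVP//B3LYP-D3(BJ)/def2-SVP in the gas phase.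

The discussion now returns to electronic energy, and the level of theory is what varies. With the saddle point and the minima on both sides kept as optimised at B3LYP-D3(BJ)/def2-SVP, the barrier in electronic energy above the separated molecules in the gas phase comes to 8.5 kcal/mol at B3LYP-D3(BJ)/def2-SVP, 13.7 kcal/mol at B3LYP-D3(BJ)/def2-TZVP, 6.9 kcal/mol at PBE0-D3(BJ)/def2-SVP, 12.4 kcal/mol at ωB97X-D/def2-SVP and 16.0 kcal/mol at ωB97M-V/def2-TZVP. First, with B3LYP-D3(BJ)/def2-SVP as the reference, B3LYP-D3(BJ)/def2-TZVP//B3LYP-D3(BJ)/def2-SVP gives a barrier, counted from the separated molecules, that is 5.2 kcal/mol higher, in electronic energy in the gas phase. Next, with B3LYP-D3(BJ)/def2-SVP as the reference, PBE0-D3(BJ)/def2-SVP//B3LYP-D3(BJ)/def2-SVP gives a barrier, counted from the separated molecules, that is 1.6 kcal/mol lower, in electronic energy in the gas phase. Finally, with B3LYP-D3(BJ)/def2-SVP as the reference, ωB97X-D/def2-SVP//B3LYP-D3(BJ)/def2-SVP gives a barrier, counted from the separated molecules, that is 3.9 kcal/mol higher, in electronic energy in the gas phase.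

The step leads on to its product. The path has a -34.1 kcal/mol reaction energy in electronic energy between the minima at the two ends of the path at B3LYP-D3(BJ)/def2-SVP in the gas phase. The path also has a -38.6 kcal/mol reaction energy in electronic energy between the minima at the two ends of the path at ωB97M-V/def2-TZVP//B3LYP-D3(BJ)/def2-SVP in the gas phase. The step has a -48.9 kcal/mol reaction energy in electronic energy between the separate, relaxed molecules of the two sides at ωB97M-V/def2-TZVP//B3LYP-D3(BJ)/def2-SVP in the gas phase. The blind forecast of -38.0 kcal/mol for the reaction energy in electronic energy between the separate, relaxed molecules of the two sides at ωB97M-V/def2-TZVP//B3LYP-D3(BJ)/def2-SVP in the gas phase proved 10.9 kcal/mol too high.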